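The bonds to be made and those to be cut back in order can be named from the atom labels in `Cc1cccc([C:6]#[N+:9][S-:7])c1.CO[CH:1]=[CH2:2]>>CO[C@@H:1]1[S:7][N:9]=[C:6](c2cccc(C)c2)[CH2:2]1`.

As drawn, from left to right, this step is a 1,3-dipolar cycloaddition of a nitrile sulfide to an alkene.

The nitrile sulfide is `Cc1cccc([C:6]#[N+:9][S-:7])c1`. Its reacting chain runs from carbon C6 through nitrogen N9 to sulfur S7. C6 is joined to N9 by a triple bond, N9 carries a formal plus charge and S7 a formal minus charge. C6 also bears an aryl ring, a phenyl ring with a methyl group meta to C6. That ring and its methyl group stand outside the bond changes as drawn.

The alkene is `[CH2:2]=[CH:1]OC`, methyl vinyl ether. Its double bond joins C1 and C2. C1 carries a methoxy group through oxygen, plus one hydrogen. C2 is a methylene end with two hydrogens and no other group.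

Two bonds form. The new bond C6-C2 joins the aryl-bearing carbon to the methylene end, and the new bond S7-C1 joins sulfur to the carbon with the methoxy group. Nothing breaks outright. C2-C1 drops to a single bond. C6-N9 stays a bond between the same two atoms and is drawn as a double bond in the product. The two ends of the chain, C6 and S7, each take one alkene carbon, and N9 gains no new partner.

The product is `CO[C@H:1]1[CH2:2][C:6](c2cccc(C)c2)=[N:9][S:7]1`. New in it is a five-membered ring of C1, S7, N9, C6 and C2, with sulfur and nitrogen adjacent and the formal charges gone. C6 now bears the aryl ring and a double bond to N9. C1 bears the methoxy group, a hydrogen and sulfur, and it is a stereocentre, drawn as one configuration.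

Both barriers count from the separated molecules, at B3LYP-D3(BJ)/def2-SVP, with geometries and harmonic frequencies of that level, as ideal gases at 298.15 K and 1 atm each; in this class two molecules meet at the saddle point. From electronic to Gibbs free energy a barrier adds three changes: zero-point energy, thermal enthalpy, and entropy times minus the temperature. This reaction's barrier: 4.0 kcal/mol in electronic energy, 16.7 kcal/mol in free energy; the correction is +12.7 kcal/mol. By itself the entropy term is +12.4 kcal/mol: two molecules that moved freely are one unit at the saddle point, and that motion is now vibration. 491 reactions counted for the class: a median correction of +13.3 kcal/mol, four in five between +12.2 kcal/mol and +14.8 kcal/mol; here it lies inside that range. For a further reaction of the class: its electronic barrier plus 13.3 kcal/mol, margin 1.5 kcal/mol: enough in at least four of five counted reactions. For this reaction the sum is 17.3 kcal/mol, the computed barrier 16.7 kcal/mol: a gap of 0.6 kcal/mol, inside the margin.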